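`[BH3-:4][NH3+:1].c1cc([C:9](C2CC2)=[O:3])co1>>[BH2:4][NH2:1].c1cc([C@@H:9](C2CC2)[OH:3])co1`

`[BH3-:4][NH3+:1].C1COC([C:9](C2CC2)=[O:3])O1>>[BH2:4][NH2:1].C1COC([C@@H:9](C2CC2)[OH:3])O1`

The two reactions shown share their class: either one, taken from left to right as drawn, is a transfer of two hydrogens from an amine borane to a carbonyl group.

Both reactions start from the same amine borane, and in both the ketone has a cyclopropyl ring on its carbonyl carbon C9. In the amine borane, B4 carries H4 and a formal negative charge, while N1 carries H1 and a formal positive charge. In the ketone, C9 is double-bonded to O3. The right-hand side of each reaction holds two molecules: what remains of the amine borane, with no formal charge on B4 or N1, and a secondary alcohol. Two bonds are new, H4-C9 and H1-O3, and two are gone, B4-H4 and N1-H1. C9-O3 drops to a single bond. The one group that is changed sits directly on C9, on the left-hand side and on the right-hand side alike. In the 3-furyl member it is a five-membered ring with one oxygen, joined to C9 through a ring carbon with no oxygen neighbour. In the 1,3-dioxolan-2-yl member it is a saturated five-membered ring with two oxygens, joined to C9 through the ring carbon that lies between them.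

A reaction energy is, for both members, the difference between the separate, relaxed molecules of the two sides, left-hand side subtracted from right-hand side; the four numbers rest on the structures optimised in the gas phase; lower means more negative or less positive, and a lower member is named only where the two differ by more than 1.0 kcal/mol; the reaction energies compared are electronic ones, from the single level B3LYP-D3(BJ)/def2-SVP.

The 3-furyl member has a reaction energy of -11.3 kcal/mol in the gas phase, the 1,3-dioxolan-2-yl member one of -21.4 kcal/mol; the difference comes to 10.1 kcal/mol, and the lower value belongs to the 1,3-dioxolan-2-yl member.

The reaction energies in a conductor-like polarizable continuum model of toluene are -5.4 kcal/mol (the 3-furyl member) and -14.6 kcal/mol (the 1,3-dioxolan-2-yl member): the 1,3-dioxolan-2-yl member is lower in reaction energy by 9.2 kcal/mol.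

Subtracting the 3-furyl member's reaction energy from the 1,3-dioxolan-2-yl member's gives the energy of a formal exchange: the 1,3-dioxolan-2-yl member's reaction forwards, the 3-furyl member's backwards.

Putting the conductor-like model of toluene in place of the gas phase shifts the 3-furyl member's reaction energy by +5.9 kcal/mol and the 1,3-dioxolan-2-yl member's by +6.8 kcal/mol; the difference between the two changes by 0.9 kcal/mol, from -10.1 kcal/mol to -9.2 kcal/mol.

For this class the count runs over 271 pairs, which draw on 249 reactions: a pair's difference changes by a median of 0.4 kcal/mol, against 5.8 kcal/mol for a reaction energy alone, both as sizes; in eight pairs out of ten the change is 0.7 kcal/mol or less; a lower member is named in the gas phase in 198 pairs; in the conductor-like model of toluene that member stays lower in 190, gives way in none, and the call is too close in 8; this pair was itself counted.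

For one more pair from the class, the difference in the gas phase serves as the estimate in the conductor-like model of toluene, to within 0.7 kcal/mol eight times out of ten; in 190 of the 198 ranked pairs the lower member stays the same; for a single reaction energy the median shift is 5.8 kcal/mol, two times the difference's 0.4 kcal/mol or more; what is measured is the change of medium, not the error of the continuum model.

This pair: a change of 0.9 kcal/mol in the difference, outside the 0.7 kcal/mol that covers eight pairs in ten; the ranking is the same both times: the 1,3-dioxolan-2-yl member lies lower in the gas phase and in the conductor-like model of toluene.

How often such an estimate holds was counted on some computed cases of the class; for further cases it may hold less often.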